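Which bonds change when these two partners meet, and how high is the barrier for that step?

Start with the reaction as drawn: `COC(=O)[N-:2][N+:7](C)=[CH2:5].COC[C:4]#[C:9]C>>COC[C:4]1=[C:9](C)[N:2](C(=O)OC)[N:7](C)[CH2:5]1`. Walk along the left-hand partner. N2 carries a formal negative charge and bears a methoxycarbonyl group. N7, its neighbour, carries a formal positive charge, bears a methyl group and is double-bonded to C5, a methylene end with no other substituent. So C5, N7 and N2 make up a chain of three atoms with a formal charge on each nitrogen. The right-hand partner has a triple bond between C4 and C9. C4 bears a methoxymethyl group, and C9 bears a plain methyl group. The two ends of the triple bond therefore differ, and the drawing has to say which end meets which end of the chain. It does: C5 meets C4, the carbon with the methoxymethyl group, and N2 meets C9, the carbon with the methyl group.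

Now read the right-hand side. The product is a five-membered ring of C4, C9, N2, N7 and C5. C5-C4 forms and N2-C9 forms in the same step. C5-N7 drops to a single bond, and C4-C9 drops to a double bond inside the ring. The bond between the two nitrogens is single on both sides of the arrow. N7 now has three single bonds, to N2, to its methyl group and to C5. N2 has three as well, to N7, to C9 and to the methoxycarbonyl group. Neither nitrogen carries a formal charge in the product, so the pair of charges on the left-hand partner is gone from the drawing. Each substituent stays on the atom where it started.

That settles the bookkeeping of the bonds, and the height of the barrier is a question for the calculation.

Energies are electronic, at B3LYP-D3(BJ)/def2-SVP; the barrier is counted from the complex of the two partners; each number in a solvent rests on single points at the gas-phase geometries and is set against the gas phase; 0.5 kcal/mol or less counts as about the same.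

For this ring closure the calculation finds a barrier of 11.1 kcal/mol in the gas phase.

In the conductor-like model acetonitrile raises the barrier by 1.8 kcal/mol and toluene raises it by 1.0 kcal/mol.

In SMD acetonitrile raises the barrier by 1.9 kcal/mol and toluene raises it by 0.9 kcal/mol.

The conductor-like model and SMD lie within 0.5 kcal/mol of each other in the barrier, for each solvent.

By charge is meant the IAO charge.

The labelled atoms are N2, N7 and C5 of the left-hand partner and C4 and C9 of the right-hand partner: at them C5-C4 and N2-C9 form, C5-N7 drops to a single bond and C4-C9 drops to a double bond.

The labelled atoms bear 0.15 e less charge, whatever its sign, at the transition state than at the reactant end of the path.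

In every 100 steps computed alike whose labelled atoms bear over 0.10 e less charge, signs aside, at the transition state, acetonitrile in the conductor-like model lowers the barrier in 31, raises it in 33 and leaves it about the same in 36: this step belongs to the 33 with the higher barrier; in SMD acetonitrile raises this step's barrier.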